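`Cl[C:3]1=[CH:6]C[CH:7]=[CH:2]1.O=C(C(F)(F)F)[CH:9]=[CH2:4]`

The chlorine sits on C3, an inner carbon of the diene `Cl[C:3]1=[CH:6]C[CH:7]=[CH:2]1`, and C2 beside it carries hydrogen. C6 and C7, the two ends of the diene, are both bonded to the ring's methylene carbon, and the drawn ring has five atoms. In the partner `[CH2:4]=[CH:9]C(=O)C(F)(F)F`, C9 bears a carbonyl group with a trifluoromethyl group on it, and C4 is a methylene end.

Which bonds have to change? C6-C9 and C7-C4 are the new bonds. C6-C3, C2-C7 and C9-C4 each drop to a single bond, and C3-C2 rises to a double bond. The product `O=C([C@@H:9]1[CH2:4][C@@H:7]2[CH:2]=[C:3](Cl)[C@H:6]1C2)C(F)(F)F` keeps the chlorine on C3, now a carbon of the one remaining double bond.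

Where does the path pass between these two sides? The saddle point and the minima on both sides were optimised at B3LYP-D3(BJ)/def2-SVP in the gas phase. At the saddle point, C6, C9, C4, C7, C2 and C3 form a ring of six atoms, and its shape is endo, with the carbonyl group on C9 s-cis to the C9-C4 double bond.

How high is the barrier on that path? Energies are given in electronic energy at B3LYP-D3(BJ)/def2-SVP in the gas phase, unless something else is named, and a barrier is counted from the separated molecules. The calculation finds a barrier of 2.2 kcal/mol in electronic energy above the separated molecules at B3LYP-D3(BJ)/def2-SVP in the gas phase.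

And what separates the two sides in energy? The step has a reaction energy in electronic energy between the separate, relaxed molecules of the two sides at B3LYP-D3(BJ)/def2-SVP in the gas phase that comes to -30.5 kcal/mol.

What becomes of these numbers on the same geometries when the basis set is changed? A single point on each of those structures yields a barrier of 7.0 kcal/mol in electronic energy above the separated molecules at B3LYP-D3(BJ)/def2-TZVP//B3LYP-D3(BJ)/def2-SVP in the gas phase. Beside that barrier stands a reaction energy in electronic energy between the separate, relaxed molecules of the two sides at B3LYP-D3(BJ)/def2-TZVP//B3LYP-D3(BJ)/def2-SVP in the gas phase that comes to -22.1 kcal/mol. Going from B3LYP-D3(BJ)/def2-SVP to B3LYP-D3(BJ)/def2-TZVP//B3LYP-D3(BJ)/def2-SVP, in electronic energy in the gas phase, raises the barrier, counted from the separated molecules, by 4.8 kcal/mol.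

What happens when functional and basis set are both exchanged? Again as a single point on each structure, the saddle point here lies at a barrier of 5.0 kcal/mol in electronic energy above the separated molecules at M06-2X/6-31G(d)//B3LYP-D3(BJ)/def2-SVP in the gas phase. The two sides of the step are then separated by a reaction energy in electronic energy between the separate, relaxed molecules of the two sides at M06-2X/6-31G(d)//B3LYP-D3(BJ)/def2-SVP in the gas phase that comes to -35.6 kcal/mol. Set against the geometry's own level, going from B3LYP-D3(BJ)/def2-SVP to M06-2X/6-31G(d)//B3LYP-D3(BJ)/def2-SVP, in electronic energy in the gas phase, raises the barrier, counted from the separated molecules, by 2.8 kcal/mol. Outside that comparison, ωB97M-V/def2-TZVP, which benchmarks usually find more accurate, gives this step a barrier of 9.0 kcal/mol and a reaction energy of -31.5 kcal/mol on the same geometries.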